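`N[CH:4]=[O:9].[H]/[N:1]=[C:7](/C)[OH:3]`

Six atoms make up the ring in which everything happens at the saddle point: N1, C7, O3, H3, O9 and C4. The two molecules that bring them are `N[CH:4]=[O:9]`, which carries the carbonyl group C4-O9, and `[H]/[N:1]=[C:7](/C)[OH:3]`, in which N1 is doubly bonded to C7 and O3 holds the hydrogen H3. The product is `C[C:7]([NH:1][CH:4](N)[OH:9])=[O:3]`.

Reading round the ring from the drawn structures, two bonds form and one bond breaks. C4-N1 forms and joins the two molecules. O9-H3 forms, while O3-H3 breaks, so the hydrogen passes from one oxygen to the other. The rest of the ring adjusts in the drawing. C4-O9 drops to a single bond. C7-O3 rises to a double bond. N1-C7 drops to a single bond. What was a carbonyl carbon ends up bearing an amino group, a hydroxyl group and the new amide nitrogen.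

A chemist who finds such a step in a paper meets one barrier, tied to one method. The saddle point and the minima on both sides were optimised at B3LYP-D3(BJ)/def2-SVP, and every other method was then applied to those structures as they stood. How high is the barrier with each method? And how much does the number move against the method that supplied the structures?

A word on the convention before any value: energies are given in electronic energy at B3LYP-D3(BJ)/def2-SVP in the gas phase, unless something else is named, and a barrier is counted from the separated molecules. For the structures' own method the calculation gives a barrier in electronic energy above the separated molecules at B3LYP-D3(BJ)/def2-SVP in the gas phase that comes to 16.0 kcal/mol. Next, the calculation gives a barrier in electronic energy above the separated molecules at B3LYP/def2-SVP//B3LYP-D3(BJ)/def2-SVP in the gas phase that comes to 20.7 kcal/mol. Then the calculation gives a barrier in electronic energy above the separated molecules at M06-2X/def2-TZVP//B3LYP-D3(BJ)/def2-SVP in the gas phase that comes to 20.1 kcal/mol. For the fourth method the calculation gives a barrier in electronic energy above the separated molecules at ωB97M-V/def2-TZVP//B3LYP-D3(BJ)/def2-SVP in the gas phase that comes to 20.7 kcal/mol.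

Now the differences, taken in the same sequence. By the calculation, set against B3LYP-D3(BJ)/def2-SVP, B3LYP/def2-SVP//B3LYP-D3(BJ)/def2-SVP raises the barrier, counted from the separated molecules, by 4.7 kcal/mol, both in electronic energy in the gas phase. Next, set against B3LYP-D3(BJ)/def2-SVP, M06-2X/def2-TZVP//B3LYP-D3(BJ)/def2-SVP raises the barrier, counted from the separated molecules, by 4.2 kcal/mol, both in electronic energy in the gas phase. Finally, set against B3LYP-D3(BJ)/def2-SVP, ωB97M-V/def2-TZVP//B3LYP-D3(BJ)/def2-SVP raises the barrier, counted from the separated molecules, by 4.8 kcal/mol, both in electronic energy in the gas phase.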